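On seeing the two structures, the forecaster thought of a diazo compound adding across a carbon-carbon double bond to close a ring. Let me put the case in front of you before we go through that reasoning. Partner A is `CC(=O)[CH:5]=[N+:7]=[N-:2]`, which bears N2, C5 and N7, and partner B is `[CH2:3]=[C:4](C)SC`, which bears C3 and C4. The whole change, with labels, is `CC(=O)[CH:5]=[N+:7]=[N-:2].CS[C:4](C)=[CH2:3]>>CS[C@:4]1(C)[N:2]=[N:7][C@@H:5](C(C)=O)[CH2:3]1`. What can you read off the drawing? C5-C3 forms and N2-C4 forms, and the product `CS[C@@:4]1(C)[CH2:3][C@H:5](C(C)=O)[N:7]=[N:2]1` holds a ring of five atoms. C5 bears the acetyl group. C4 bears both the methylthio group and a methyl group, while C3 is a plain methylene end.

Now the forecaster's reasoning. The forecaster reasoned that the acetyl group would pull down the empty orbital of the diazo compound, so that this molecule would take up electrons. It reasoned that the methylthio group would push up the filled orbital of the alkene and would put its main lobe on C3. The forecaster pictured the main lobe of the accepting orbital on C5, so the contact between C5 and C3 was expected to run in front. The nitrogen end was expected to stay a good way off from C4 at the saddle point. The forecaster argued that sulfur and methyl would both steady a positive charge growing on C4, which it thought would pull the two bond formations further apart. It thought that the double substitution at C4 would also keep the nitrogen at a distance. For the barrier, the forecaster expected a middling value, which it thought would be pushed up somewhat by the substitution at C4 and by counting from the complex. With both new bonds still long, the saddle point was expected to look like the reactants.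

So much for reasoning from the drawing alone. Where do the atoms stand at the optimised saddle point? There the reacting atoms form a ring of five atoms, with the acetyl carbonyl group s-cis to the C5-N7 double bond. Take the carbon-carbon contact: the optimised structure has C5-C3 measuring 2.19 Å at the transition state. The forecast of 2.18 Å for C5-C3 came out 0.01 Å too short, which counts as a hit. And the nitrogen end? The same structure shows N2-C4 measuring 2.21 Å. On this second distance, the forecast of 2.70 Å for N2-C4 came out 0.49 Å too long.

How far have the two bonds come? You need a convention for that question: by bond order is meant the Wiberg bond order in the IAO basis, by charge the IAO charge, at B3LYP-D3(BJ)/def2-SVP. With that settled, C5-C3 stands at 38% of its change in bond order at the transition state, and N2-C4 stands at 34% of its change in bond order. In the calculation, at the transition state, C5-C3 and N2-C4 are about equally far along, and the saddle point has a synchronicity of 0.94 at the transition state. Averaging is the next thing to ask for: on average the two forming bonds stand at 36% of their change in bond order at the transition state. As to the look of the saddle point, the blind forecast that the transition state would be early holds: this is an early transition state.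

What remains is the height of the climb. You need to know how the energies are counted: barriers are counted from the complex of the two partners; unless something else is named they are given in electronic energy, in the gas phase, at ωB97M-V/def2-TZVP//B3LYP-D3(BJ)/def2-SVP. How high is it, then? The computed path has a barrier of 25.7 kcal/mol in electronic energy above the complex of the two partners at ωB97M-V/def2-TZVP//B3LYP-D3(BJ)/def2-SVP in the gas phase. For this last item, the blind forecast of 17.0 kcal/mol for the barrier in electronic energy above the complex of the two partners at ωB97M-V/def2-TZVP//B3LYP-D3(BJ)/def2-SVP in the gas phase came out 8.7 kcal/mol too low.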